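In the diene `N#C[C:6]([CH:1]=[CH2:5])=[CH2:2]`, the cyano group sits on the inner carbon C6, which is double-bonded to the methylene end C2; the other inner carbon, C1, bears one hydrogen and is double-bonded to the methylene end C5. In the thiocarbonyl compound `COC[CH:3]=[S:7]`, the carbon C3 bears one hydrogen and a methoxymethyl group and is double-bonded to the sulfur S7. The reaction as drawn is `N#C[C:6]([CH:1]=[CH2:5])=[CH2:2].COC[CH:3]=[S:7]>>COC[C@@H:3]1[CH2:2][C:6](C#N)=[CH:1][CH2:5][S:7]1`. The step drawn here, read from left to right, is a hetero-Diels-Alder reaction of a diene with a thiocarbonyl compound. Two bonds form: C2-C3 joins a methylene end of the diene to the thiocarbonyl carbon, and C5-S7 joins the other methylene end to sulfur. C3-S7, C2-C6 and C1-C5 each drop to a single bond, and C6-C1 rises to a double bond. At the saddle point the reacting atoms form a ring of six atoms, and the transition state is exo, with methoxymethyl as the reference group. The product `COC[C@@H:3]1[CH2:2][C:6](C#N)=[CH:1][CH2:5][S:7]1` contains a new six-membered ring of five carbons and one sulfur, and C3 is now a stereocentre bearing hydrogen and the methoxymethyl group. The geometries come from B3LYP-D3(BJ)/def2-SVP; the barriers, electronic energies in the gas phase, count from the separated molecules. The barrier of this step: 2.0 kcal/mol at B3LYP-D3(BJ)/def2-SVP; 5.2 kcal/mol at B3LYP-D3(BJ)/def2-TZVP; the move, +3.2 kcal/mol. Computed alike, 148 steps of its class show a median move of +3.6 kcal/mol; eight of ten moves range from +2.6 kcal/mol to +4.5 kcal/mol: this step lies inside that span. The B3LYP-D3(BJ)/def2-TZVP barrier of a next step computed alike is estimated from its B3LYP-D3(BJ)/def2-SVP barrier by adding the class's median, and 1.0 kcal/mol is the allowance: eight of ten or more of the steps counted came within the allowance. If nothing is added, this step's barrier at B3LYP-D3(BJ)/def2-SVP is 3.2 kcal/mol off the one at B3LYP-D3(BJ)/def2-TZVP; the class's median added gives a sum of 5.6 kcal/mol, 0.4 kcal/mol away: within the allowance. The 148 steps counted do not include this step.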